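`Br[C:8]#[N+:1][O-:3].CO[C:7]1=[CH:9]C(=O)CCC1`

Look for C8-C9 and O3-C7 in the reaction as drawn, `Br[C:8]#[N+:1][O-:3].CO[C:7]1=[CH:9]C(=O)CCC1>>CO[C@@:7]12CCCC(=O)[C@@H:9]1[C:8](Br)=[N:1][O:3]2`: you find neither on the left and both on the right. As drawn, from left to right, this step is a 1,3-dipolar cycloaddition of a nitrile oxide to an alkene.

What are the two molecules? The one written `[O-:3][N+:1]#[C:8]Br` is a chain of four atoms: a bromine on C8, C8 tied to N1 by a triple bond, and N1 tied to O3 by a single bond. N1 carries a formal plus charge and O3 a formal minus charge. The other, `CO[C:7]1=[CH:9]C(=O)CCC1`, is a six-membered ring that holds a ketone group and one carbon-carbon double bond, the one between C7 and C9. C7 bears a methoxy group and a ring methylene. C9 bears one hydrogen and is bonded to the ketone carbon.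

Which atom meets which? C8 bonds to C9, the ring carbon next to the ketone carbon, and O3 bonds to C7, the ring carbon with the methoxy group. What has to give way? C9-C7 drops to a single bond, and C8-N1, triple on the left, is a double bond on the right. Does any pair of atoms come apart as drawn? None does.

The product is `CO[C@@:7]12CCCC(=O)[C@@H:9]1[C:8](Br)=[N:1][O:3]2`. Its new ring runs through O3, N1, C8, C9 and C7, and it shares C9-C7 with the old carbocycle. C7 now bears the methoxy group, O3, the ring methylene and C9. C9 bears its hydrogen, C8, the ketone carbon and C7. C8 keeps its bromine, and the formal charges are gone.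

Both barriers are electronic energies in the gas phase, counted from the separated molecules, on geometries from B3LYP-D3(BJ)/def2-SVP. 5.3 kcal/mol at B3LYP-D3(BJ)/def2-SVP, 10.4 kcal/mol at ωB97M-V/def2-TZVP: this step's barrier moves by +5.1 kcal/mol between the two. For that change the class's median is +4.9 kcal/mol over 1,453 steps computed alike; eight of ten lie between +3.8 kcal/mol and +5.7 kcal/mol; this step lies inside that span. What to allow for on a next step of this class computed alike: 1.1 kcal/mol around the barrier at B3LYP-D3(BJ)/def2-SVP with the class's median added, as in eight of ten or more of these steps. This step's own sum, 10.2 kcal/mol, misses its barrier at ωB97M-V/def2-TZVP by 0.2 kcal/mol: within the allowance.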